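In `COC[N:8]=[N+:9]=[N-:7].CC(C)[C:2](C)=[CH2:4]>>COC[N:8]1[N:9]=[N:7][CH2:4][C@:2]1(C)C(C)C`, N8-C2 and N7-C4 are the two bonds that form, and no bond is broken outright. C2-C4 drops to a single bond, N8-N9 drops to a single bond, and the three nitrogens close with C2 and C4 into a ring of five atoms.

The second reaction is `COC[N:8]=[N+:9]=[N-:7].CC(=O)N[C:2](C)=[CH2:4]>>COC[N:8]1[N:9]=[N:7][CH2:4][C@:2]1(C)NC(C)=O`. The atom labels stay where they were, and one group differs: the isopropyl group on C2 of `[CH2:4]=[C:2](C)C(C)C` gives way to the acetamido group of `[CH2:4]=[C:2](C)NC(C)=O`, joined to C2 through its own nitrogen. C2 gains a bond in this step, N8-C2, and so the change sits directly on a reacting atom, with C4 next to it. What does that do to the barrier? What happens at N8-C2, the bond on the changed carbon, and what happens at N7-C4, the bond at the other end of the new ring?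

Start with the energy. Unless something else is named, barriers are counted from the complex of the two partners and given in electronic energy, in the gas phase, at ωB97M-V/def2-TZVP//B3LYP-D3(BJ)/def2-SVP. For this pair, going from the isopropyl member to the acetamido member raises the barrier in electronic energy above the complex of the two partners at ωB97M-V/def2-TZVP//B3LYP-D3(BJ)/def2-SVP in the gas phase by 2.5 kcal/mol, from 22.3 kcal/mol to 24.8 kcal/mol.

Now the transition states, one bond at a time. N8-C2 has the changed group on its carbon. What length does it have in each member? N8-C2 at the transition state of the isopropyl member, 2.23 Å, is shorter than that bond at the transition state of the acetamido member, 2.27 Å.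

C4 bears two hydrogens and stands one bond away from the changed carbon. What of N7-C4? N7-C4 at the transition state of the isopropyl member, 2.13 Å, is longer than that bond at the transition state of the acetamido member, 2.06 Å.

Each member also sets its two forming bonds against each other. In the isopropyl member, N8-C2 at the transition state of the isopropyl member, 2.23 Å, is longer than N7-C4, 2.13 Å. In the acetamido member, N8-C2 at the transition state of the acetamido member, 2.27 Å, is longer than N7-C4, 2.06 Å.

The bond orders are of Wiberg's kind, in the IAO basis, at B3LYP-D3(BJ)/def2-SVP. How far have the two new bonds come on that measure? The mean share of their change in bond order that the two forming bonds have made at the transition state of the isopropyl member, 33%, and that at the transition state of the acetamido member, 34%, are about the same, and the transition state is early in both members. How evenly do they change? The synchronicity at the transition state of the isopropyl member, 0.87, is larger than that at the transition state of the acetamido member, 0.78.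

Where does each path end? The two rings are `COCN1N=NC[C@]1(C)C(C)C` and `COCN1N=NC[C@]1(C)NC(C)=O`. The reaction energy in electronic energy between the minima at the two ends of the path at ωB97M-V/def2-TZVP//B3LYP-D3(BJ)/def2-SVP in the gas phase for the acetamido member, -26.9 kcal/mol, is higher than that for the isopropyl member, -29.2 kcal/mol.

Does the barrier go along with the N7-C4 distance at the transition state?

In this pair the lower barrier in electronic energy above the complex of the two partners at ωB97M-V/def2-TZVP//B3LYP-D3(BJ)/def2-SVP in the gas phase goes with the longer N7-C4 distance at the transition state.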